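Notes to self on a pair of migrations that differ in one group. Reading the drawn structures: in the hydrogen member the reactant is `[H]/N=[C:3](\C)[CH:4](C)[C-:8]=[NH2+:9]`. C8 carries a formal negative charge and is drawn with a double bond to the positively charged N9. C8 is bonded to C4, and C4 is bonded to C3, the imine carbon, which has a methyl group of its own. Between reactant and product C8-C3 forms and C3-C4 breaks, and the three atoms C3, C4 and C8 make up a three-membered ring at the saddle point. The product is `[H]/N=[C:3](C)/[C:8]([NH2:9])=[CH:4]/C`, drawn with an amino group on C8.

What is changed: the group on C4. The hydrogen member has one hydrogen and one methyl there, while the methyl member, `[H]/N=[C:3](\C)[C:4](C)(C)[C-:8]=[NH2+:9]`, has two methyls. The varied position therefore sits directly on an atom that gives up a bond.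

A forecast made from the structures alone went like this. The forecaster reasoned that C4 gives up C3 before its new pi bond is complete, and that C4 would take on some electron-poor character at the saddle point. Two methyl groups should stabilise such a centre better than one methyl and a hydrogen. The forecaster argued that the second methyl would squeeze the angles at C4 and make the three-centre arrangement easier to reach. It also expected the alkene of the methyl product, which has one substituent more, to lend stability to the saddle point. The forecaster concluded that the methyl member would have the lower barrier, by a moderate margin.

Conventions for the energies: the level is B3LYP-D3/TZVP in the gas phase and the energies are given in electronic energy, unless something else is named; a barrier is counted from the reactant as the data set optimised it on its own. The energies are the RGD1 data set's own, at B3LYP-D3/TZVP; the set assigned each saddle point to its reaction with a trained classifier and reports no path followed from any of them at a DFT level; bond orders and charges are ours, at B3LYP-D3(BJ)/def2-SVP on the data set's geometries.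

For the effect of the change on the barrier the calculation gives a plain answer: the barrier in electronic energy at B3LYP-D3/TZVP in the gas phase (above the reactant as the data set optimised it on its own) of the methyl member lies 1.2 kcal/mol above that of the hydrogen member. On which member lies below the other: the blind forecast that the methyl member would have the lower barrier does not hold: the barrier in electronic energy at B3LYP-D3/TZVP in the gas phase (above the reactant as the data set optimised it on its own) for the hydrogen member, 30.9 kcal/mol, is lower than that for the methyl member, 32.1 kcal/mol. On the size of the gap: the blind forecast of 3.0 kcal/mol for the gap by which the methyl member would lie below the other, both barriers taken in electronic energy at B3LYP-D3/TZVP in the gas phase (above the reactant as the data set optimised it on its own), came out 4.2 kcal/mol too large.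

Now the two saddle points, side by side. The changed group stands on C4. The bond to ask about is C3-C4, and the calculation finds that C3-C4 at the transition state of the hydrogen member, 1.79 Å, is shorter than that bond at the transition state of the methyl member, 1.83 Å. Within each member the two ring bonds compare as follows: C8-C3 at the transition state of the hydrogen member, 1.77 Å, and C3-C4, 1.79 Å, are about the same, and C8-C3 at the transition state of the methyl member, 1.77 Å, is shorter than C3-C4, 1.83 Å. On position, the transition state is central in both members.

For the charges, the charges are IAO charges and the bond orders are of Wiberg's kind, in the IAO basis, at B3LYP-D3(BJ)/def2-SVP on the data set's geometries. At the atom that bears the varied group, the charge on C4 at the transition state of the methyl member, 0.06 e, is more positive than that at the transition state of the hydrogen member, -0.11 e. For the remaining quantities, the two members are about the same in the C8-C3 distance, the charge on C8 and the charge on C3, all at the transition state.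

For the two reaction energies the calculation finds that the reaction energy in electronic energy at B3LYP-D3/TZVP in the gas phase (between the molecules of the two sides, each as the data set optimised it on its own) for the hydrogen member, -36.8 kcal/mol, is lower than that for the methyl member, -33.0 kcal/mol.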